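Student: For the step `Brc1ccc([NH2+:7][BH3-:1])cc1.C/[CH:8]=[N:6]/C>>Brc1ccc([NH:7][BH2:1])cc1.C[CH2:8][NH:6]C`, how high is the barrier and what does the transition state look like?

Tutor: The forecaster thought at once of a hydride and a proton: H1 would go from B1 to C8, and H7 would go from N7 to N6. Let us set that beside the drawing. The step drawn here, read from left to right, is a transfer of two hydrogens from an amine borane to an imine. More exactly, partner A is `[BH3-:1][NH2+:7]c1ccc(Br)cc1`, which bears B1, H1, H7 and N7, and partner B is `C/[CH:8]=[N:6]/C`, which bears N6 and C8. In the drawing, N7 carries the bromophenyl ring and B1, while C8 and N6 are joined by the double bond of the imine, and each of those two atoms carries a methyl group. H7-N6 and H1-C8 form, H7-N7 and B1-H1 break, and C8-N6 drops to a single bond.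

Now back to the forecaster's reasoning. The forecaster reasoned that the bromophenyl ring on N7 would ease the loss of H7 by making that hydrogen more acidic. It reasoned too that the same ring should make the hydride on B1 less hydridic. The forecaster thought that the methyl on C8 would make that carbon less electrophilic, and that the methyl on N6 would make that nitrogen more basic and help it take up H7. The forecaster concluded that an imine with no electron-withdrawing group would give no help with the barrier. To the forecaster, the hydride transfer should run ahead of the proton transfer. It expected B1-H1 to be stretched at the transition state, and it expected H7-N6 to be still long, with H7 still close to N7. The forecaster concluded that both bonds would be partly made and partly broken, so that the transition state should sit between the two ends of the path and count as central.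

Now turn to the computed path. Unless something else is named, an energy here is an electronic energy at ωB97M-V/def2-TZVP on geometries from B3LYP-D3(BJ)/def2-SVP in the gas phase, and a barrier is counted from the complex of the two partners. The step has a barrier of 20.7 kcal/mol in electronic energy above the complex of the two partners at ωB97M-V/def2-TZVP//B3LYP-D3(BJ)/def2-SVP in the gas phase. The blind forecast of 22.0 kcal/mol for the barrier in electronic energy above the complex of the two partners at ωB97M-V/def2-TZVP//B3LYP-D3(BJ)/def2-SVP in the gas phase came out 1.3 kcal/mol too high, which counts as a hit. Past the saddle point, the path ends with a reaction energy in electronic energy between the minima at the two ends of the path at ωB97M-V/def2-TZVP//B3LYP-D3(BJ)/def2-SVP in the gas phase that comes to -23.5 kcal/mol. Reaching that saddle point asks something of each partner, and the electronic distortion energy of partner B at B3LYP-D3(BJ)/def2-SVP in the gas phase, 4.1 kcal/mol, is smaller than that of partner A, 60.3 kcal/mol. Against that stands an electronic interaction energy of -63.1 kcal/mol between the two distorted partners at the transition state at B3LYP-D3(BJ)/def2-SVP in the gas phase.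

Next, the hydrogens in flight. Two values frame the hydrogen arriving at N6: an H7-N6 distance of 1.02 Å at the product end of the path and an H7-N6 distance of 1.11 Å at the transition state. The forecast of 1.45 Å for H7-N6 came out 0.34 Å too long. On the boron side, the path opens with a B1-H1 distance of 1.23 Å at the reactant end of the path, and the saddle point has a B1-H1 distance of 1.27 Å at the transition state. The forecast of 1.40 Å for B1-H1 came out 0.13 Å too long. The remaining two bonds stand at an H7-N7 distance of 1.61 Å and an H1-C8 distance of 2.12 Å.

For the look of the transition state we need a measure: the bond orders are of Wiberg's kind, in the IAO basis and the charges are IAO charges, at B3LYP-D3(BJ)/def2-SVP. Charge moves between the partners: partner B has given up 0.35 e of charge at the transition state, and partner A has taken up 0.35 e of charge at the transition state. The gap from the HOMO of partner A to the LUMO of partner B at B3LYP-D3(BJ)/def2-SVP, 7.1 eV, is larger than the gap from the HOMO of partner B to the LUMO of partner A at B3LYP-D3(BJ)/def2-SVP, 5.6 eV. Now, how far has each bond come? Around H7, H7-N7 has made 72% of its change in bond order at the transition state, and H7-N6 has made 69% of its change in bond order. Around H1, B1-H1 has made 13% of its change in bond order, and H1-C8 has made 9% of its change in bond order. The forecast that the hydride transfer would run ahead of the proton transfer does not hold: the proton leads. Beside these four, the saddle point shows C8-N6 with a bond order of 1.63 and B1-N7 with a bond order of 0.89. On average the four forming and breaking bonds stand at 41% of their change in bond order, with a synchronicity of 0.52 at the transition state. The blind forecast that the transition state would be central holds: this is a central transition state.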